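In `O[CH:7]=[O:4].CC(C)[CH3:9]>>CC(C)[CH2:9][CH:7](O)[OH:4]` the bonds to make are C7-C9 and O4-H9, the bond to break is C9-H9, and C7-O4 drops to a single bond. By its class are meant the steps of two public data sets, computed anew, that share its pattern of bonds formed, broken and changed in order between the same elements.

Note to self, start with the partners. Formic acid is the one-carbon acid: C7 carries one hydrogen, one hydroxyl group and the doubly bound O4. Isobutane is the branched four-carbon alkane: a central carbon with one hydrogen and three equivalent methyl groups. C9 is one of those methyl carbons, and H9 is one of its three hydrogens. Both molecules are neutral, and neither contains a ring as drawn.

What sits at the reacting atoms is plain enough. C9 is a primary carbon: its one carbon neighbour is the central carbon, and the rest of its bonds go to hydrogen. C7 has no carbon neighbour at all in the acid. Read off the drawing, this is an alkane's carbon-hydrogen bond adding across the carbon-oxygen double bond of the acid, with C9 ending on C7 and H9 ending on O4. The hydroxyl group and the hydrogen on C7 take part in no bond change. The same is true of the central carbon and its two other methyl groups. The reacting atoms are C7, O4, H9 and C9, and at the saddle point they form a ring of four atoms. Nothing leaves: every atom of both reactants ends up in the one product.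

The product is a geminal diol on a five-carbon skeleton. The new C7-C9 bond ties the old acid carbon to what is now a methylene group, and C7 now bears two hydroxyl groups, one of them O4 with the former H9 on it.

Both barriers are electronic energies in the gas phase, counted from the separated molecules, on geometries from B3LYP-D3(BJ)/def2-SVP. This step's barrier reads 78.9 kcal/mol at M06-2X/def2-TZVP and 80.1 kcal/mol at ωB97M-V/def2-TZVP, a move by +1.2 kcal/mol. The 89 steps of its class computed alike show +0.6 kcal/mol in the median for that change, eight of ten between -0.9 kcal/mol and +1.2 kcal/mol: this step lies at the upper edge of that span. What to allow for on a next step of this class computed alike: 1.5 kcal/mol around the barrier at M06-2X/def2-TZVP with the class's median added, as in eight of ten or more of these steps. This step's own sum, 79.5 kcal/mol, misses its barrier at ωB97M-V/def2-TZVP by 0.6 kcal/mol: within the allowance; without the median added the miss is 1.2 kcal/mol; this step is one of the 89 steps counted.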